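`CC[C:5]#[N+:8][CH2-:7].[CH2:3]=[CH2:2]`

The bonds to be made are C5-C3 and C7-C2, in `CC[C:5]#[N+:8][CH2-:7].[CH2:3]=[CH2:2]>>CC[C:5]1=[N:8][CH2:7][CH2:2][CH2:3]1`. As drawn, from left to right, this step is a 1,3-dipolar cycloaddition of a nitrile ylide to an alkene. The nitrile ylide `[CH2-:7][N+:8]#[C:5]CC` has three reacting atoms in a row: C5, which carries an ethyl group and no hydrogen, is triply bonded to N8, which bears the formal positive charge, and N8 is singly bonded to C7, a methylene carbon with the formal negative charge. The alkene `[CH2:3]=[CH2:2]` is ethene, in which C2 and C3 are methylene ends with no substituent. C5 bonds to C3, and C7 bonds to C2. The C3-C2 double bond drops to a single bond. The product `CC[C:5]1=[N:8][CH2:7][CH2:2][CH2:3]1` is a neutral five-membered ring of C5, N8, C7, C2 and C3, in which C5 bears the ethyl group and has a double bond to N8 in place of the triple bond. Both barriers count from the separated molecules, at B3LYP-D3(BJ)/def2-SVP, with geometries and harmonic frequencies of that level, as ideal gases at 298.15 K and 1 atm each; in this class two molecules meet at the saddle point. Zero-point energy, thermal enthalpy and entropy all change on the way up; the first two changes, and minus the temperature times the third, make the electronic barrier a free energy of activation. This step's barrier: 2.3 kcal/mol in electronic energy, 14.3 kcal/mol in free energy; the correction is +12.0 kcal/mol. Taken alone the entropy term amounts to +11.2 kcal/mol; joining two freely moving molecules into one unit at the saddle point trades translation and rotation for vibration. 250 steps of the class are counted: their median correction is +13.2 kcal/mol, and four of five run from +12.6 kcal/mol to +13.9 kcal/mol; this step's correction lies under that range. For a further step of the class: its electronic barrier plus 13.2 kcal/mol, margin 0.7 kcal/mol: enough in at least four of five counted steps. Here: 2.3 kcal/mol plus 13.2 kcal/mol makes 15.5 kcal/mol, against 14.3 kcal/mol computed: 1.2 kcal/mol apart, outside the margin.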